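Which bonds does the step `C[CH:5]=[N+:6]=[N-:8].C/[CH:1]=[CH:2]\C=O>>C[C@H:5]1[N:6]=[N:8][C@H:2](C=O)[C@@H:1]1C` make and lose, and what stands on each side of it?

C5 of `C[CH:5]=[N+:6]=[N-:8]` bears a methyl group and one hydrogen and is double-bonded to N6, the atom with the formal positive charge; the formal negative charge sits on the terminal N8. In `C/[CH:1]=[CH:2]\C=O`, C1 and C2 are the two carbons of the double bond: C1 bears a methyl group, and C2 bears an aldehyde group.

The step drawn here, read from left to right, is a 1,3-dipolar cycloaddition of a diazo compound to an alkene.

The product `C[C@@H:1]1[C@@H:5](C)[N:6]=[N:8][C@@H:2]1C=O` is a single molecule with a five-membered ring made of C5, N6, N8, C2 and C1. The new bond C5-C1 joins the carbon of the diazo compound to the methyl-bearing alkene carbon. The new bond N8-C2 joins the terminal nitrogen to the aldehyde-bearing carbon. C5-N6 drops to a single bond, and C1-C2 drops to a single bond. In the ring, N6 and N8 are joined by a double bond and carry no formal charge. C5, C1 and C2 are stereocentres in the product as drawn, each bearing one hydrogen.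

Both levels are run on one set of geometries, from B3LYP-D3(BJ)/def2-SVP; a reaction energy is the difference between the separate, relaxed molecules of the two sides; the energies are electronic, in the gas phase.

The reaction energy of this step is -34.3 kcal/mol at M06-2X/def2-TZVP, -37.9 kcal/mol at ωB97M-V/def2-TZVP, a shift of -3.6 kcal/mol.

For this class (719 counted steps), the shift has its median at -4.3 kcal/mol; -4.9 kcal/mol to -3.6 kcal/mol holds eight of ten; this step, one of those counted, lies at the upper end of that span.

For a further step in this class, the estimate of the reaction energy at ωB97M-V/def2-TZVP is the value at M06-2X/def2-TZVP less 4.3 kcal/mol, with a margin of 0.7 kcal/mol (how far the span above reaches from its median); it is the shift's spread that the margin measures: how near either level comes to the true value is another matter.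

Applied to this step, the rule turns -34.3 kcal/mol into -38.6 kcal/mol (less 4.3 kcal/mol), against -37.9 kcal/mol at ωB97M-V/def2-TZVP, 0.7 kcal/mol away, inside the margin.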